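`O=[c:4]1[o:7][c:8](-c2ccc(C3CCC3)cc2)[n:6][s:9]1`

A: The carbonyl oxygen sits on C4, between O7 and S9. C8, between O7 and N6, bears a phenyl ring with a cyclobutyl group in the para position. The step as drawn is `O=[c:4]1[o:7][c:8](-c2ccc(C3CCC3)cc2)[n:6][s:9]1>>O=[C:4]=[O:7].c1cc([C:8]#[N+:6][S-:9])ccc1C1CCC1`.

B: Which bonds have to go?

A: Two bonds break, C8-O7 and S9-C4. The drawn ring has five atoms, and the right-hand side has none.

B: What becomes of the pieces of that ring?

A: C4 and O7 leave with the carbonyl oxygen as carbon dioxide. C8, N6 and S9 remain as an open chain on the phenyl ring. C8-N6 is drawn there as a triple bond, N6 carries a formal positive charge and S9 a formal negative one.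

B: Is the phenyl ring touched by any of this?

A: As drawn, it stays bonded to C8, and the cyclobutyl group stays on it. The step drawn here, read from left to right, is a loss of carbon dioxide from a 1,3,4-oxathiazol-2-one to a nitrile sulfide.

B: Where was the geometry found?

A: The saddle point and the minima on both sides were optimised at B3LYP-D3(BJ)/def2-SVP. Every other level is a single point on those geometries.

B: Two things are open, then. How high is the saddle point, and how far does that number differ from level to level?

A: What follows is electronic energy at B3LYP-D3(BJ)/def2-SVP in the gas phase wherever nothing else is named, with each barrier counted from the reactant at its lowest located minimum. For the opening of the ring, the calculation gives a barrier in electronic energy above the reactant at its lowest located minimum at B3LYP-D3(BJ)/def2-SVP in the gas phase that comes to 33.5 kcal/mol.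

B: And the two sides of the step, once they are apart?

A: Between them stands a reaction energy of 14.5 kcal/mol in electronic energy between the separate, relaxed molecules of the two sides at B3LYP-D3(BJ)/def2-SVP in the gas phase.

B: Keep the basis set and take B3LYP/def2-SVP. What comes out?

A: On those geometries the step has a barrier in electronic energy above the reactant at its lowest located minimum at B3LYP/def2-SVP//B3LYP-D3(BJ)/def2-SVP in the gas phase that comes to 33.7 kcal/mol. For the two sides there is a reaction energy of 9.6 kcal/mol in electronic energy between the separate, relaxed molecules of the two sides at B3LYP/def2-SVP//B3LYP-D3(BJ)/def2-SVP in the gas phase. Going from B3LYP-D3(BJ)/def2-SVP to B3LYP/def2-SVP//B3LYP-D3(BJ)/def2-SVP, in electronic energy in the gas phase, moves the barrier, counted from the reactant at its lowest located minimum, by 0.2 kcal/mol, which counts as about the same.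

B: And with the other basis set, B3LYP/6-31G(d)?

A: On the same geometries the step has a barrier in electronic energy above the reactant at its lowest located minimum at B3LYP/6-31G(d)//B3LYP-D3(BJ)/def2-SVP in the gas phase that comes to 34.0 kcal/mol. The two sides come out with a reaction energy of 10.1 kcal/mol in electronic energy between the separate, relaxed molecules of the two sides at B3LYP/6-31G(d)//B3LYP-D3(BJ)/def2-SVP in the gas phase. Going from B3LYP-D3(BJ)/def2-SVP to B3LYP/6-31G(d)//B3LYP-D3(BJ)/def2-SVP, in electronic energy in the gas phase, moves the barrier, counted from the reactant at its lowest located minimum, by 0.5 kcal/mol, which counts as about the same. Outside that comparison, ωB97M-V/def2-TZVP, which benchmarks usually find more accurate, gives this step a barrier of 41.0 kcal/mol on the same geometries. ωB97M-V/def2-TZVP also gives this step a reaction energy of +21.7 kcal/mol, though it may overshoot there.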